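Exam question: in the step `[CH2:5]=[N+:9]=[N-:6].COC[C:3]#[N:4]>>COC[C:3]1=[N:4][N:6]=[N:9][CH2:5]1`, where partner A is `[CH2:5]=[N+:9]=[N-:6]`, which bears C5, N6 and N9, and partner B is `COC[C:3]#[N:4]`, which bears C3 and N4, which bonds change, how far has each come at the transition state, and how high is the barrier?

The frontier orbitals open the answer. In the calculation, partner A has the HOMO of partner A at -6.1 eV at B3LYP-D3(BJ)/def2-SVP and the LUMO of partner A at -1.4 eV at B3LYP-D3(BJ)/def2-SVP. Partner B has the HOMO of partner B at -8.0 eV at B3LYP-D3(BJ)/def2-SVP and the LUMO of partner B at 0.1 eV at B3LYP-D3(BJ)/def2-SVP. Which pairing of a filled orbital on one partner with an empty orbital on the other has the narrower spacing? The gap from the HOMO of partner A to the LUMO of partner B at B3LYP-D3(BJ)/def2-SVP, 6.2 eV, is smaller than the gap from the HOMO of partner B to the LUMO of partner A at B3LYP-D3(BJ)/def2-SVP, 6.6 eV.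

The step drawn here, read from left to right, is a 1,3-dipolar cycloaddition of a diazo compound to a cyano group.

Now the structures. Partner A is a chain of three atoms, C5, N9 and N6, with a positive formal charge drawn on N9 and a negative one on N6. C5 carries two hydrogens. In partner B, C3 carries a methoxymethyl group and a triple bond to N4. Two bonds form, C5-C3 and N6-N4, and the drawing shows no bond that breaks. C3, N4, N6, N9 and C5 then make up a ring of five atoms, with the methoxymethyl group on C3. C5-N9 drops to a single bond. C3-N4 is drawn triple on the left and double on the right. Three questions stand open. Do the two new bonds arise in a single stage of the path? How far has each come at the transition state? What does the climb cost?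

On the stages, the path has a single stage. The optimised saddle point has 1.99 Å for C5-C3 and 2.39 Å for N6-N4 at the transition state, along with a single imaginary frequency of 460i cm-1. The finished ring has a C5-C3 distance of 1.49 Å at the product end of the path and an N6-N4 distance of 1.46 Å.

Distances alone give no measure of progress, and bond orders supply one. The bond orders are of Wiberg's kind, in the IAO basis, at B3LYP-D3(BJ)/def2-SVP. The bond order of N6-N4 at the transition state, 0.25, is smaller than that of C5-C3, 0.43. In terms of progress, C5-C3 has made 43% of its change in bond order at the transition state, and N6-N4 has made 24% of its change in bond order. What of the bonds already present in the two partners? The saddle point has a C5-N9 bond order of 1.21, a C3-N4 bond order of 2.50 and an N9-N6 bond order of 2.38. Where does this point lie between reactants and product? On average the two forming bonds stand at 34% of their change in bond order, and the transition state is early.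

That leaves the energy. Unless something else is named, barriers are counted from the separated molecules and given in electronic energy, in the gas phase, at ωB97M-V/def2-TZVP//B3LYP-D3(BJ)/def2-SVP. The calculation gives a barrier of 18.0 kcal/mol above the separated molecules, in electronic energy at ωB97M-V/def2-TZVP//B3LYP-D3(BJ)/def2-SVP in the gas phase. What does it cost to bend each partner into its shape at the saddle point? The electronic distortion energy of partner A at B3LYP-D3(BJ)/def2-SVP in the gas phase, 19.5 kcal/mol, is larger than that of partner B, 12.5 kcal/mol. How do these costs relate to the attraction between the bent partners? The 19.5 kcal/mol of electronic energy to distort partner A, the 12.5 kcal/mol of electronic energy to distort partner B and the electronic interaction energy of -17.9 kcal/mol between them add up to the barrier of 14.1 kcal/mol in electronic energy above the separated molecules at B3LYP-D3(BJ)/def2-SVP in the gas phase. Where does the step end? It ends with a -17.0 kcal/mol reaction energy between the separate, relaxed molecules of the two sides, in electronic energy at ωB97M-V/def2-TZVP//B3LYP-D3(BJ)/def2-SVP in the gas phase.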